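The one new bond in `CC(C)C/[CH:7]=[CH:4]/[C:8](C)=[N+:5]=[N-:9]>>CC(C)C[C@H:7]1[CH:4]=[C:8](C)[N:5]=[N:9]1` is C7-N9, and as drawn no bond breaks outright. N9 is the terminal nitrogen of the diazo group, C7 is the alkene carbon bearing the isobutyl chain, and C8 is the diazo carbon, which bears the methyl group. The remaining bonds are rearranged: C7-C4 drops to a single bond, C4-C8 rises to a double bond, and C8-N5 drops to a single bond, while N5-N9 is drawn double on both sides. The product as drawn carries a five-membered ring.

As drawn, from left to right, this step is a 1,5-electrocyclisation of a vinyldiazo compound to a 3H-pyrazole.

How high is the barrier to this ring closure? And since one saddle point can be quoted in several kinds of energy, which number does "the barrier" denote, and how far apart do the candidates lie? A convention comes first: unless something else is named, barriers are counted from the reactant at its lowest located minimum and given in electronic energy, in the gas phase, at ωB97M-V/def2-TZVP//B3LYP-D3(BJ)/def2-SVP.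

On that footing, the calculation finds a barrier that comes to 24.9 kcal/mol above the reactant at its lowest located minimum, in electronic energy at ωB97M-V/def2-TZVP//B3LYP-D3(BJ)/def2-SVP in the gas phase. What does the zero-point energy do to this figure? Adding that term, the saddle point stands at a barrier that comes to 23.9 kcal/mol above the reactant at its lowest located minimum, in electronic energy with zero-point energy at ωB97M-V/def2-TZVP//B3LYP-D3(BJ)/def2-SVP in the gas phase. Where, then, does the enthalpy place it? The computed value is a barrier that comes to 23.4 kcal/mol above the reactant at its lowest located minimum, in enthalpy at ωB97M-V/def2-TZVP//B3LYP-D3(BJ)/def2-SVP in the gas phase. For comparison, at B3LYP-D3(BJ)/def2-SVP in the gas phase, enthalpy in place of electronic energy lowers the barrier, counted from the reactant at its lowest located minimum, by 1.5 kcal/mol.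

The free energy of activation is the difference in Gibbs free energy between the transition state and the reactant, at a stated temperature and standard state. For this step the calculation arrives at a barrier that comes to 24.4 kcal/mol above the reactant at its lowest located minimum, in free energy (harmonic, 1 atm) at ωB97M-V/def2-TZVP//B3LYP-D3(BJ)/def2-SVP in the gas phase. How much hangs on the treatment of the low modes? The alternative treatment yields a barrier that comes to 24.5 kcal/mol above the reactant at its lowest located minimum, in free energy (low modes after Grimme, 1 atm) at ωB97M-V/def2-TZVP//B3LYP-D3(BJ)/def2-SVP in the gas phase. And what of the standard state? Its alternative yields a barrier that comes to 24.4 kcal/mol above the reactant at its lowest located minimum, in free energy (harmonic, 1 M) at ωB97M-V/def2-TZVP//B3LYP-D3(BJ)/def2-SVP in the gas phase. With both alternatives applied, the value is a barrier that comes to 24.5 kcal/mol above the reactant at its lowest located minimum, in free energy (low modes after Grimme, 1 M) at ωB97M-V/def2-TZVP//B3LYP-D3(BJ)/def2-SVP in the gas phase.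

There remains the question of where the step leads. The step has a reaction energy that comes to -16.1 kcal/mol between the minima at the two ends of the path, in electronic energy at ωB97M-V/def2-TZVP//B3LYP-D3(BJ)/def2-SVP in the gas phase. The step shows a reaction energy that comes to -8.5 kcal/mol between the minima at the two ends of the path, in electronic energy at B3LYP-D3(BJ)/def2-SVP in the gas phase.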